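`C[Si](C)(C)[C:8]1=[CH:9][C:1](=O)[C@@H:4]1F`

What becomes of C1-C4, C1-C9, C8-C4 and C9-C8 in `C[Si](C)(C)[C:8]1=[CH:9][C:1](=O)[C@@H:4]1F>>C[Si](C)(C)/[C:8]([CH:9]=[C:1]=O)=[CH:4]/F`?

The step drawn here, read from left to right, is an electrocyclic ring opening of a cyclobutenone to a vinylketene. Take the four bonds one at a time. C1-C4 breaks: it is the single bond that joins the carbonyl carbon to the carbon carrying fluorine, and it is the one bond lost outright. No bond forms between atoms that were apart in the reactant. The other three bonds stay in place and change their order. C9-C8, the double bond of the reactant, drops to a single bond. C1-C9, a single bond in the reactant, rises to a double bond. C8-C4, also a single bond in the reactant, rises to a double bond as well.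

Now look at what each atom carries. The reactant has a four-membered ring made of carbon atoms alone. C1 is the carbonyl carbon, with its oxygen held by a double bond, and its ring neighbours are C9 and C4. C9 carries one hydrogen. C8 carries the trimethylsilyl group. C4 carries one hydrogen and the fluorine, and it is the stereocentre of the reactant as drawn.

With C1-C4 broken, the ring is open and the product is a chain. C1 now has two neighbours, the oxygen and C9, each held by a double bond, and this is the ketene end. C4 is now the alkene end, bearing its hydrogen and the fluorine, and across C8-C4 the fluorine stands trans to the trimethylsilyl group as drawn.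

Geometries from B3LYP-D3(BJ)/def2-SVP; on them electronic energies in the gas phase, barriers from the reactant at its lowest located minimum. This step's barrier is 35.8 kcal/mol at B3LYP-D3(BJ)/def2-SVP and 38.9 kcal/mol at ωB97M-V/def2-TZVP: it moves by +3.1 kcal/mol. Of its class 578 steps are computed alike: for them that move has a median of +3.4 kcal/mol, and eight of ten lie between +2.4 kcal/mol and +4.4 kcal/mol: this step lies inside that span. A next step of this class computed alike: its barrier at B3LYP-D3(BJ)/def2-SVP plus the class's median, give or take 1.0 kcal/mol, is what to expect at ωB97M-V/def2-TZVP: it held in eight of ten or more of these steps. For this step too the sum came within the allowance: 39.2 kcal/mol, 0.3 kcal/mol from its barrier at ωB97M-V/def2-TZVP.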